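`CC/[CH:4]=[N+:7](/C)[O-:8].NC(=O)[CH:2]=[CH2:1]`

Two bonds have to be made in this step: C4-C1 forms and O8-C2 forms. The partners are `CC/[CH:4]=[N+:7](/C)[O-:8]`, whose C4, N7 and O8 stand in a row, and `NC(=O)[CH:2]=[CH2:1]`, whose C1 and C2 are drawn with a double bond and whose C2 bears the amide group. As drawn, C4-N7 drops to a single bond and C1-C2 drops to a single bond. The product `CC[C@H:4]1[N:7](C)[O:8][C@H:2](C(N)=O)[CH2:1]1` holds all of these atoms in one ring. At the transition state the reacting atoms form a ring of five atoms, and its shape is endo, with the amide carbonyl group s-cis to the C1-C2 double bond.

How high is this saddle point, and which of several correct numbers does a reader mean by its barrier? A convention has to be fixed before any value is quoted: barriers are counted from the separated molecules; unless something else is named they are given in electronic energy, in the gas phase, at ωB97M-V/def2-TZVP//B3LYP-D3(BJ)/def2-SVP. On that footing the calculation finds a barrier in electronic energy above the separated molecules at ωB97M-V/def2-TZVP//B3LYP-D3(BJ)/def2-SVP in the gas phase that comes to 8.7 kcal/mol.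

What does each further kind of energy do to this figure? As for the vibrational ground state, going from electronic energy to electronic energy with zero-point energy at B3LYP-D3(BJ)/def2-SVP in the gas phase raises the barrier, counted from the separated molecules, by 1.8 kcal/mol. The corresponding quantity is a barrier in electronic energy with zero-point energy above the separated molecules at ωB97M-V/def2-TZVP//B3LYP-D3(BJ)/def2-SVP in the gas phase that comes to 10.5 kcal/mol. With thermal terms included, going from electronic energy to enthalpy at B3LYP-D3(BJ)/def2-SVP in the gas phase moves the barrier, counted from the separated molecules, by 1.0 kcal/mol, which counts as about the same. The computed result is a barrier in enthalpy above the separated molecules at ωB97M-V/def2-TZVP//B3LYP-D3(BJ)/def2-SVP in the gas phase that comes to 9.7 kcal/mol.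

The free energy of activation is the free energy of the transition state minus that of the chosen starting point, and it is the quantity that enters a rate expression. For this step, going from electronic energy to free energy (harmonic, 1 atm) at B3LYP-D3(BJ)/def2-SVP in the gas phase raises the barrier, counted from the separated molecules, by 15.0 kcal/mol. The saddle point then has a barrier in free energy (harmonic, 1 atm) above the separated molecules at ωB97M-V/def2-TZVP//B3LYP-D3(BJ)/def2-SVP in the gas phase that comes to 23.7 kcal/mol.

How are the low vibrational modes treated? With the alternative treatment one obtains a barrier in free energy (low modes after Grimme, 1 atm) above the separated molecules at ωB97M-V/def2-TZVP//B3LYP-D3(BJ)/def2-SVP in the gas phase that comes to 24.2 kcal/mol.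

Which standard state is meant? For the other standard state and the alternative treatment of the low modes, the value is a barrier in free energy (low modes after Grimme, 1 M) above the separated molecules at ωB97M-V/def2-TZVP//B3LYP-D3(BJ)/def2-SVP in the gas phase that comes to 22.3 kcal/mol. In the harmonic treatment, the same saddle point carries a barrier in free energy (harmonic, 1 M) above the separated molecules at ωB97M-V/def2-TZVP//B3LYP-D3(BJ)/def2-SVP in the gas phase that comes to 21.8 kcal/mol.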